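Two molecules, diazomethane `[CH2:7]=[N+:5]=[N-:4]` and the alkyne `CC(C)[C:3]#[C:2]C`, can join in two ways, and the difference lies in which end of the one meets which carbon of the other. What do the structures themselves fix? The alkyne carries an isopropyl group on C3 and a methyl group on C2. Diazomethane has the carbon C7 at one end and the nitrogen N4 at the other, with N5 between them.

Path 2 is drawn as `[CH2:7]=[N+:5]=[N-:4].CC(C)[C:3]#[C:2]C>>CC(C)[C:3]1=[C:2](C)[N:4]=[N:5][CH2:7]1`. Two bonds form here, C7-C3 and N4-C2: the methylene carbon goes to the carbon with the isopropyl group, and the terminal nitrogen goes to the carbon with the methyl group. Path 1 is drawn as `[CH2:7]=[N+:5]=[N-:4].CC(C)[C:3]#[C:2]C>>CC(C)[C:3]1=[C:2](C)[CH2:7][N:5]=[N:4]1`. Its two new bonds are C7-C2 and N4-C3, the same atoms with the partners swapped. Each product is a ring of five atoms. In the product of path 2, C3 is bonded to C7; in the product of path 1, C3 is bonded to N4. On either path C7-N5 drops to a single bond, and the triple bond between C2 and C3 ends as a double bond in the ring.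

That much can be read from the drawings, and a careful reader stops there and lists what is still unknown. How far apart are the joining atoms at each saddle point? How high is each barrier? Does the swap of partners show in the energies at all?

Geometry comes first, as the one thing that can be inspected directly. The optimised structure on path 2 has 2.25 Å for C7-C3 and 2.35 Å for N4-C2 at the transition state of path 2. The saddle point of the swapped pairing has 2.26 Å for C7-C2 and 2.34 Å for N4-C3 at the transition state of path 1. Each of these structures holds the reacting atoms in a ring of five atoms.

Distances alone leave open how much of each change has taken place, and for that a measure has to be named. By bond order is meant the Wiberg bond order in the IAO basis, at B3LYP-D3(BJ)/def2-SVP. Where, then, on the way from the starting molecules to the ring do the saddle points stand? The transition state is early in both paths. And when the two paths are set against one another? The two paths are about the same in the mean share of their change in bond order that the two forming bonds have made and the synchronicity, all at the transition state.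

All of this describes where the saddle points lie and leaves their height open. For the heights, one convention holds throughout: unless something else is named, barriers are counted from the separated molecules and given in electronic energy, in the gas phase, at ωB97M-V/def2-TZVP//B3LYP-D3(BJ)/def2-SVP. In the calculation, the barrier in electronic energy above the separated molecules at ωB97M-V/def2-TZVP//B3LYP-D3(BJ)/def2-SVP in the gas phase on path 1, 19.4 kcal/mol, and that on path 2, 19.6 kcal/mol, are about the same. How wide is the gap between the two? The barrier in electronic energy above the separated molecules at ωB97M-V/def2-TZVP//B3LYP-D3(BJ)/def2-SVP in the gas phase of path 2 and that of path 1 lie 0.2 kcal/mol apart, which counts as about the same. Can a gap of that size pick out one path? Path 1 and path 2 lie too close to name a winner.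

The product end still has to be checked. Both rings hold the same atoms and the same kinds of bonds, and the two groups differ only in their places. How do the two products compare in energy? On the computed structures, the reaction energy in electronic energy between the separate, relaxed molecules of the two sides at ωB97M-V/def2-TZVP//B3LYP-D3(BJ)/def2-SVP in the gas phase on path 1, -56.3 kcal/mol, and that on path 2, -55.9 kcal/mol, are about the same.

One doubt remains: does the pair of barriers hang on the method used for the energies? The same structures can be read a second way: the barrier in electronic energy above the separated molecules at B3LYP-D3(BJ)/def2-SVP in the gas phase on path 1, 16.1 kcal/mol, and that on path 2, 16.2 kcal/mol, are about the same.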